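Student: I have seen several numbers quoted for the barrier of `F[C@@:9]1(CC2CCCC2)[N:5]=[N:2]1>>F[C:9]CC1CCCC1.[N:5]#[N:2]`, and which one is the barrier?

Tutor: Let us begin with the bonds: C9-N5 and C9-N2 break, and the drawing shows no new bond forming. Those two bonds and N5-N2 make up a three-membered ring, and C9 ends up holding only its fluorine and the methylene group leading to the cyclopentane ring. The atoms N5 and N2 stay bonded to each other: a double bond in the ring as drawn, a triple bond in the product. The step drawn here, read from left to right, is a loss of dinitrogen from a diazirine to a carbene.

Between these two ends lies a saddle point, and your question is about how its height is quoted. How high does it stand? In which kind of energy is the height given? From which point does the count begin?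

For all that comes next, read every energy as electronic energy at ωB97M-V/def2-TZVP on geometries from B3LYP-D3(BJ)/def2-SVP in the gas phase unless the sentence names something else, and every barrier as measured from the reactant at its lowest located minimum. The reference figure for the step is a barrier of 37.3 kcal/mol at ωB97M-V/def2-TZVP//B3LYP-D3(BJ)/def2-SVP in the gas phase, in electronic energy, above the reactant at its lowest located minimum.

Now the kinds of energy, one at a time, always for the same saddle point. What does zero-point energy do to the figure? The step then has a barrier of 34.9 kcal/mol at ωB97M-V/def2-TZVP//B3LYP-D3(BJ)/def2-SVP in the gas phase, in electronic energy with zero-point energy, above the reactant at its lowest located minimum. And enthalpy? That brings a barrier of 35.2 kcal/mol at ωB97M-V/def2-TZVP//B3LYP-D3(BJ)/def2-SVP in the gas phase, in enthalpy, above the reactant at its lowest located minimum.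

The free energy of activation is the free-energy difference between the transition state and the reactant, the quantity that transition-state theory connects to the rate constant. The plain harmonic form comes to a barrier of 34.7 kcal/mol at ωB97M-V/def2-TZVP//B3LYP-D3(BJ)/def2-SVP in the gas phase, in free energy (harmonic, 1 atm), above the reactant at its lowest located minimum. Changing only the standard state gives a barrier of 34.7 kcal/mol at ωB97M-V/def2-TZVP//B3LYP-D3(BJ)/def2-SVP in the gas phase, in free energy (harmonic, 1 M), above the reactant at its lowest located minimum. What do the low modes do? Their treatment after Grimme leads to a barrier of 34.6 kcal/mol at ωB97M-V/def2-TZVP//B3LYP-D3(BJ)/def2-SVP in the gas phase, in free energy (low modes after Grimme, 1 atm), above the reactant at its lowest located minimum. The series closes with a barrier of 34.6 kcal/mol at ωB97M-V/def2-TZVP//B3LYP-D3(BJ)/def2-SVP in the gas phase, in free energy (low modes after Grimme, 1 M), above the reactant at its lowest located minimum.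

Now the starting point. From where is the count made? One molecule, `FC1(CC2CCCC2)N=N1`, enters this step, so there is no pair of partners to hold apart and no complex to count from. The path itself offers a starting point of its own, and the climb from there comes out as a barrier of 37.3 kcal/mol at ωB97M-V/def2-TZVP//B3LYP-D3(BJ)/def2-SVP in the gas phase, in electronic energy, above the minimum at the reactant end of the path.

Where does the step lead? The products are `F[C]CC1CCCC1` and `N#N`. The step has a 6.7 kcal/mol reaction energy at ωB97M-V/def2-TZVP//B3LYP-D3(BJ)/def2-SVP in the gas phase, in electronic energy, between the minima at the two ends of the path. It also shows a 12.3 kcal/mol reaction energy at B3LYP-D3(BJ)/def2-SVP in the gas phase, in electronic energy, between the minima at the two ends of the path.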